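`C=C/[CH:7]=[N+:9](/C)[O-:1].C/[CH:6]=[CH:3]/C=O>>C=C[C@H:7]1[N:9](C)[O:1][C@H:3](C=O)[C@H:6]1C`

`C=C/[CH:7]=[N+:9](/C)[O-:1].C/[CH:6]=[CH:3]/[N+](=O)[O-]>>C=C[C@@H:7]1[N:9](C)[O:1][C@@H:3]([N+](=O)[O-])[C@@H:6]1C`

Each of the two reactions drawn here, read from left to right, is a 1,3-dipolar cycloaddition of a nitrone to an alkene.

The single change: the group on C3 of the alkene is a formyl group in the formyl member, drawn first, and a nitro group in the nitro member, drawn second. C3 is a reacting atom, so the changed group sits directly on an atom that takes on a new bond. The rest of the two drawings is identical, except that the products are drawn with mirror-image configurations at C3, C6 and C7; the hand is arbitrary, since each reaction gives both enantiomers. The nitrone is shared: C7 is double-bonded to N9, N9 carries a methyl group and O1, with a formal positive charge on N9 and a formal negative charge on O1, and C7 carries a vinyl group. The alkene has the double bond C6-C3, with a methyl group on C6, trans to the group on C3. In both members two bonds form: C7-C6 and O1-C3. C7-N9 drops to a single bond, and so does C6-C3. Each product is an isoxazolidine, a five-membered ring running O1, N9, C7, C6, C3 and back to O1, with N9 and O1 neutral. On that ring N9 bears its methyl group, C7 the vinyl group, C6 the methyl group from the alkene, and C3 the formyl or nitro group.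

No structure is optimised anew in the solvent model: the geometries are the gas-phase ones; every barrier below is an electronic energy at B3LYP-D3(BJ)/def2-SVP; a barrier means, for both members, the height above the separated molecules; gaps of 1.0 kcal/mol or less are left uncalled.

For the formyl member the barrier in the gas phase is 9.6 kcal/mol, for the nitro member it is 9.4 kcal/mol; at 0.2 kcal/mol apart the two are too close to call.

The formyl member's barrier stands at 14.2 kcal/mol and the nitro member's at 13.1 kcal/mol in a conductor-like polarizable continuum model of acetonitrile; between the two lies a gap of 1.1 kcal/mol, the nitro member being the lower.

With the change of medium the formyl member's barrier moves by +4.6 kcal/mol and the nitro member's by +3.7 kcal/mol; the gap between the two, counted as the nitro member's barrier less the formyl member's, changes from -0.2 kcal/mol to -1.1 kcal/mol, by 0.9 kcal/mol.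

For the 348 pairs counted in this class, which 443 reactions make up, 3.1 kcal/mol is the median size of a barrier's move and 0.5 kcal/mol that of a gap's; eight of ten gaps move by 1.0 kcal/mol or less; of the 252 pairs with a called gap in the gas phase the order is the same in the conductor-like model of acetonitrile for 222, the other way round for 2 and too close to call for 28; the class's count takes in this pair too.

When a further pair of the class is taken up, the gap in the conductor-like model of acetonitrile is estimated as the gap in the gas phase, plus or minus 1.0 kcal/mol in eight cases of ten; a single barrier is another matter: its median move, 3.1 kcal/mol, is at least twice the gap's, 0.5 kcal/mol; the 1.0 kcal/mol comes from the spread of the gaps' moves and says nothing of the error of the continuum model.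

The gap of this pair moves by 0.9 kcal/mol, which lies within the 1.0 kcal/mol that covers eight cases of ten; and an order that cannot be called in the gas phase is called in the conductor-like model of acetonitrile: the lower barrier is the nitro member's.

How often such an estimate holds was counted on some computed cases of the class; for further cases it may hold less often.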